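How close can somebody get to the barrier and the transition state of this step from the structures alone?

Let us begin with what the forecaster could see, and what it could not. The forecaster could see the step as drawn, `C[c:5]1[n:6][n:9][n:4](-c2cccc(-c3cccc(Cl)c3)c2)[n:8]1>>C[C:5]#[N+:8][N-:4]c1cccc(-c2cccc(Cl)c2)c1.[N:6]#[N:9]`, along with the bonds that change, the level and the medium. It could see no number of the calculation: no energy, no length, no bond order.

The step drawn here, read from left to right, is a loss of dinitrogen from a 2,5-disubstituted tetrazole to a nitrile imine.

Read the drawing with me before we go on. The five-membered ring holds C5 and the four nitrogens N6, N9, N4 and N8. C5 carries the methyl group, and N4 carries the aryl group, whose second ring bears the chlorine. The bonds C5-N6 and N4-N9 break. N6 and N9 leave as dinitrogen, while C5, N8 and N4 stay joined as an open chain.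

Now follow the forecaster. The forecaster reasoned that the cost lay in giving up the tetrazole ring and creating a high-energy nitrile imine. It expected the step to be uphill, and it guessed a figure for the barrier from that cost. The forecaster reasoned that N4-N9 was the weakest bond of the two, since N4 carried a lone pair and the aryl group. It expected that bond to stretch beyond C5-N6 at the transition state, and it guessed a length for each. The forecaster argued that an uphill step should shift the transition state toward product. It also thought that the bonds would be only partly broken in energetic terms. It concluded that the transition state would be central.

Now we can turn to the calculation, one question at a time. It locates a saddle point with a single imaginary frequency of 440i cm-1, and the path runs in one stage.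

Take the height of that saddle point next.

The level is M06-2X/def2-TZVP//B3LYP-D3(BJ)/def2-SVP in the gas phase and the energies are given in electronic energy, unless something else is named; a barrier is counted from the minimum at the reactant end of the path.

The barrier in electronic energy above the minimum at the reactant end of the path in the gas phase, always with the saddle point and the minima on both sides as optimised at B3LYP-D3(BJ)/def2-SVP, comes to 39.0 kcal/mol at B3LYP-D3(BJ)/def2-SVP, 38.2 kcal/mol at B3LYP/6-31G(d), 49.5 kcal/mol at ωB97X-D/def2-SVP, 46.5 kcal/mol at ωB97X-D/def2-TZVP and 45.2 kcal/mol at M06-2X/def2-TZVP.

The blind forecast of 42.0 kcal/mol for the barrier in electronic energy above the minimum at the reactant end of the path at M06-2X/def2-TZVP//B3LYP-D3(BJ)/def2-SVP in the gas phase was 3.2 kcal/mol too low.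

Beside that barrier stands a reaction energy in electronic energy between the minima at the two ends of the path at M06-2X/def2-TZVP//B3LYP-D3(BJ)/def2-SVP in the gas phase that comes to 16.2 kcal/mol.

Then come the geometries. The two breaking bonds start out at a C5-N6 distance of 1.36 Å at the reactant end of the path and an N4-N9 distance of 1.33 Å. The optimised structure of the saddle point has a C5-N6 distance of 1.78 Å at the transition state.

The forecast of 1.95 Å for C5-N6 was 0.17 Å too long.

The other breaking bond comes in with an N4-N9 distance of 2.19 Å.

The forecast of 2.10 Å for N4-N9 was 0.09 Å too short, which counts as a hit.

Lengths alone leave one question open, so let us ask how far the electrons have moved.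

Charges are IAO charges and bond orders are Wiberg bond orders in the IAO basis, at B3LYP-D3(BJ)/def2-SVP.

The two breaking bonds stand at a bond order of 0.54 for C5-N6 at the transition state and a bond order of 0.31 for N4-N9. Two of the ring bonds that stay intact show a bond order of 1.91 for C5-N8 and a bond order of 2.52 for N9-N6. For the charges, the path runs from 0.15 e on N4 at the reactant end of the path to -0.18 e on N4 at the transition state. In the leaving unit it runs from -0.21 e on N6 at the reactant end of the path to -0.05 e on N6 at the transition state.

The motion across the saddle point adds one more view: of the stretching of the two breaking bonds in the imaginary mode, C5-N6 makes up 88%.

Finally, put the bond orders on a scale from reactant to product. C5-N6 has covered 60% of the way to its product bond order at the transition state, and N4-N9 has covered 76% of the way to its product bond order.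

The two breaking bonds have made 68% of their change in bond order on average.

The blind forecast that the transition state would be central does not hold: the saddle point is late.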